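In `[BH3-:6][NH3+:7].CC(=O)N(C)C[C:4](C)=[O:1]>>[BH2:6][NH2:7].CC(=O)N(C)C[C@H:4](C)[OH:1]` the bonds to be made are H7-O1 and H6-C4, and the bonds to be broken are H7-N7 and B6-H6. The step drawn here, read from left to right, is a transfer of two hydrogens from an amine borane to a carbonyl group. The amine borane, `[BH3-:6][NH3+:7]`, is a neutral molecule with two heavy atoms, B6 and N7, joined by a single bond. It is drawn with formal charges: negative on boron, positive on nitrogen. B6 carries three hydrogens, and H6 is one of them. N7 also carries three hydrogens, and H7 is one of them. The other two hydrogens on each of these atoms are untouched by the bond changes as drawn. The carbonyl partner, `C[C:4](=[O:1])CN(C)C(C)=O`, is a ketone with an amide in its side chain. Its reacting carbon, C4, has three neighbours: O1 through a double bond, a methyl group and a methylene group. That methylene group is joined to a nitrogen that also bears a methyl group and an acetyl group. This nitrogen and its acetyl group carry no labels and appear unaltered on the product side. Neither partner holds a ring, and the ketone has no stereocentre as drawn. In the alcohol `CC(=O)N(C)C[C@H:4](C)[OH:1]`, C4-O1 drops to a single bond, and O1 bears the former H7 as a hydroxyl group. C4 now has four different neighbours, the former H6, O1, the methyl group and the methylene group, and it is drawn as a stereocentre of one configuration. The other product, `[BH2:6][NH2:7]`, is drawn with two hydrogens on B6, two on N7, and the formal charges gone. Counted from the complex of the two partners: electronic energies, gas phase, geometries from B3LYP-D3(BJ)/def2-SVP throughout. The barriers here count from the complex to which the two molecules first bind: at B3LYP-D3(BJ)/def2-SVP it lies 16.1 kcal/mol below them, and from them the barrier would read -1.1 kcal/mol, a negative number. Keep basis-set superposition in mind: with a double-zeta basis, partners that sit close use each other's basis functions, so the complex and the saddle point both come out a few kcal/mol too low relative to the separated molecules. The barrier of this step: 15.0 kcal/mol at B3LYP-D3(BJ)/def2-SVP; 18.1 kcal/mol at ωB97M-V/def2-TZVP; the move, +3.1 kcal/mol. That move has a median of +3.4 kcal/mol in its class (155 steps computed alike) and runs from +2.4 kcal/mol to +4.3 kcal/mol in eight of ten: this step lies inside that span. The barrier at B3LYP-D3(BJ)/def2-SVP with the class's median added came within 1.0 kcal/mol of the barrier at ωB97M-V/def2-TZVP in eight of ten or more of these steps: allow for as much on a next step of the class. For this step too the sum came within the allowance: 18.4 kcal/mol, 0.3 kcal/mol from its barrier at ωB97M-V/def2-TZVP; without the median added the miss is 3.1 kcal/mol; this step is itself among the 155 steps counted.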